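A: Here is the step as drawn: `C/[C:6]([CH3:4])=[C:9](C)/[CH:8]=[N:7]/c1ccc([N+](=O)[O-])cc1>>C[C:6](=[CH2:4])/[C:9](C)=[CH:8]\[NH:7]c1ccc([N+](=O)[O-])cc1`. C6 carries two methyl groups, and C4 is the carbon of one of them, with H4 on it. C9 carries a third methyl group and stands double-bonded to C6. C8 bears a single hydrogen and stands double-bonded to N7, and N7 bears an aryl ring with a nitro group para to it.

B: Which bonds must change?

A: H4-C4 breaks and H4-N7 forms. C4, C6, C9, C8 and N7 make a chain of five atoms. Along it, C4-C6 rises to a double bond, C6-C9 drops to a single bond, C9-C8 rises to a double bond and C8-N7 drops to a single bond. The step drawn here, read from left to right, is a [1,5] sigmatropic shift of hydrogen from a methyl group, cis to the imine carbon and facing the lone pair of nitrogen, to the nitrogen of a 1-azadiene, giving a dienamine.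

B: Where does the geometry come from?

A: The saddle point and the minima on both sides were optimised at B3LYP-D3(BJ)/def2-SVP, and every other level is a single point on those structures. The setting, unless another is named: electronic energy, B3LYP-D3(BJ)/def2-SVP, the gas phase, with a barrier measured from the reactant at its lowest located minimum.

B: That leaves four other levels. How far does the barrier differ at each of them?

A: Take them one functional after another, then one basis set after another. In electronic energy in the gas phase, the change from B3LYP-D3(BJ)/def2-SVP to B3LYP/def2-SVP//B3LYP-D3(BJ)/def2-SVP moves the barrier, counted from the reactant at its lowest located minimum, by 0.4 kcal/mol: the two values count as about the same.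

B: And the next functional?

A: In electronic energy in the gas phase, the change from B3LYP-D3(BJ)/def2-SVP to PBE0-D3(BJ)/def2-SVP//B3LYP-D3(BJ)/def2-SVP lowers the barrier, counted from the reactant at its lowest located minimum, by 1.9 kcal/mol.

B: Then another functional on this basis set?

A: In electronic energy in the gas phase, the change from B3LYP-D3(BJ)/def2-SVP to ωB97X-D/def2-SVP//B3LYP-D3(BJ)/def2-SVP raises the barrier, counted from the reactant at its lowest located minimum, by 1.7 kcal/mol.

B: And the other basis set?

A: In electronic energy in the gas phase, the change from B3LYP-D3(BJ)/def2-SVP to ωB97X-D/def2-TZVP//B3LYP-D3(BJ)/def2-SVP raises the barrier, counted from the reactant at its lowest located minimum, by 3.6 kcal/mol.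

B: What are the barriers themselves?

A: Level after level on the same structures (the saddle point and the minima on both sides, from B3LYP-D3(BJ)/def2-SVP), the barrier in electronic energy above the reactant at its lowest located minimum in the gas phase reads 23.0 kcal/mol at B3LYP-D3(BJ)/def2-SVP, 23.4 kcal/mol at B3LYP/def2-SVP, 21.1 kcal/mol at PBE0-D3(BJ)/def2-SVP, 24.7 kcal/mol at ωB97X-D/def2-SVP and 26.6 kcal/mol at ωB97X-D/def2-TZVP.

B: Now the product against the reactant, in the same order of levels. Where does the step end?

A: The calculation places it at a -1.5 kcal/mol reaction energy at B3LYP-D3(BJ)/def2-SVP in the gas phase, in electronic energy, between the reactant and the product, each at its lowest located minimum. Beside that stands a -1.2 kcal/mol reaction energy at B3LYP/def2-SVP//B3LYP-D3(BJ)/def2-SVP in the gas phase, in electronic energy, between the reactant and the product, each at its lowest located minimum. Next comes a -2.1 kcal/mol reaction energy at PBE0-D3(BJ)/def2-SVP//B3LYP-D3(BJ)/def2-SVP in the gas phase, in electronic energy, between the reactant and the product, each at its lowest located minimum. The third functional gives a -1.5 kcal/mol reaction energy at ωB97X-D/def2-SVP//B3LYP-D3(BJ)/def2-SVP in the gas phase, in electronic energy, between the reactant and the product, each at its lowest located minimum. The other basis set gives a -1.2 kcal/mol reaction energy at ωB97X-D/def2-TZVP//B3LYP-D3(BJ)/def2-SVP in the gas phase, in electronic energy, between the reactant and the product, each at its lowest located minimum.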